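Notes to self on the oxygen transfer from an amine oxide to a secondary amine. What the forecaster could see: the drawn structures, the bonds that change, the level and the medium. What it could not see: any energy, any length, any bond order from the calculation. The reaction as drawn is `CC[N+:4](C)(C)[O-:3].C[NH:1]C>>CC[N:4](C)C.C[N:1](C)[OH:3]`. To fix names, partner A is `CC[N+:4](C)(C)[O-:3]`, which bears O3 and N4, and partner B is `C[NH:1]C`, which bears N1 and H1. On the drawing O3 carries the formal negative charge and N4 the formal positive one. Four bonds are involved: N4-O3 breaks, N1-H1 breaks, N1-O3 forms and O3-H1 forms. The products are `CCN(C)C` and `CN(C)O`.

Now the reasoning from the structures alone. The forecaster pictured N1 as the nucleophile attacking O3, with N4 as the leaving group. It reasoned that the three alkyl groups on N4 should make the departing amine a good leaving group, since that amine would come off neutral. The forecaster argued that an anionic oxygen would be an unwilling electrophile, so that the approach of N1 should cost charge repulsion until H1 starts to cross over. H1 was thought to act as a relay whose partial transfer would stabilise O3 as it leaves N4. With no solvent to ease the charge reorganisation, the forecaster expected a high barrier, and it expected the cleavage of the oxide's nitrogen-oxygen bond to be the main cost. For the geometry, the forecaster expected H1 to sit between N1 and O3, and it guessed that H1 would still be somewhat closer to N1. The forecaster judged that the geometry as a whole would be roughly midway, so it concluded that the transition state should be called central.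

On to the optimised saddle point, starting with the hydrogen. On the side it comes from, the reactant end has N1-H1 measuring 1.03 Å at the reactant end of the path, and the saddle point has N1-H1 measuring 1.25 Å at the transition state. The forecast of 1.15 Å for N1-H1 came out 0.10 Å too short, which counts as a hit. On the side it goes to, the structure shows O3-H1 measuring 1.12 Å, to be set beside O3-H1 measuring 0.99 Å at the product end of the path. For this second distance, the blind forecast of 1.45 Å for O3-H1 at the transition state came out 0.33 Å too long. The guess that H1 would still be closer to N1 does not hold: it sits closer to O3.

The two nitrogen-oxygen distances come next: N1-O3 at the transition state, 1.97 Å, and N4-O3, 1.98 Å, are about the same. For reference, the ends of the path have N4-O3 measuring 1.36 Å at the reactant end of the path and N1-O3 measuring 1.43 Å at the product end of the path.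

Lengths alone do not tell me how much bonding has changed, so I want bond orders too. A convention to note: by bond order is meant the Wiberg bond order in the IAO basis, at B3LYP-D3(BJ)/def2-SVP. For the oxide bond, N4-O3 has covered 72% of the way to its product bond order at the transition state, and for the new bond to N1, N1-O3 has covered 56% of the way to its product bond order. For the hydrogen, O3-H1 has covered 63% of the way to its product bond order, and N1-H1 has covered 52% of the way to its product bond order. Over the set, the four forming and breaking bonds have made 61% of their change in bond order on average. As for the sequence, along the path N4-O3 changes before N1-O3, and along the path the bonds change in one stage. Where the saddle point lies on the path: the blind forecast that the transition state would be central does not hold: this is a late transition state.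

Last, the energies. Convention for these notes: the level is M06-2X/def2-TZVP//B3LYP-D3(BJ)/def2-SVP in the gas phase and the energies are given in electronic energy, unless something else is named; a barrier is counted from the complex of the two partners. A split into parts is available from the separated molecules: the 45.3 kcal/mol of electronic energy to distort partner A, the 19.6 kcal/mol of electronic energy to distort partner B and the electronic interaction energy of -33.4 kcal/mol between them add up to the barrier of 31.5 kcal/mol in electronic energy above the separated molecules at B3LYP-D3(BJ)/def2-SVP in the gas phase. Between the ends of the path the calculation gives a reaction energy of -14.7 kcal/mol in electronic energy between the minima at the two ends of the path at M06-2X/def2-TZVP//B3LYP-D3(BJ)/def2-SVP in the gas phase. The climb itself comes out as a 59.4 kcal/mol barrier in electronic energy above the complex of the two partners at M06-2X/def2-TZVP//B3LYP-D3(BJ)/def2-SVP in the gas phase. The blind forecast of 39.0 kcal/mol for the barrier in electronic energy above the complex of the two partners at M06-2X/def2-TZVP//B3LYP-D3(BJ)/def2-SVP in the gas phase came out 20.4 kcal/mol too low.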